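The question is which bonds change between the labelled atoms of the reaction `C[C:2](C)=[S+:3][O-:4].CC(C)(C)C[C:5]#[CH:6]>>CC(C)(C)C[C:5]1=[CH:6][C:2](C)(C)[S:3][O:4]1`, and how the barrier of this step is to be read.

The ring of atoms in which the bonds change is the ring of five atoms at the saddle point: C2, S3, O4, C5 and C6, in that sequence around it. The step drawn here, read from left to right, is a 1,3-dipolar cycloaddition of a sulfine (a thiocarbonyl oxide) to an alkyne.

The sulfine is `C[C:2](C)=[S+:3][O-:4]`. Its three reacting atoms form the chain C2, S3, O4. C2 bears two methyl groups and no hydrogen, and it is joined to S3 by a double bond. S3 carries the formal positive charge and O4 the formal negative charge, and O4 is bonded to S3 alone.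

The alkyne is `[CH:6]#[C:5]CC(C)(C)C`. C5 and C6 are joined by a triple bond. C6 is the terminal carbon and bears one hydrogen. C5 bears a methylene group, and that methylene group carries a tert-butyl group.

The labels pair the two ends of the sulfine chain with the two alkyne carbons: C2 with C6, and O4 with C5. Two bonds form. C2-C6 forms as a new carbon-carbon single bond, and O4-C5 forms as a new carbon-oxygen bond. C2-S3 drops to a single bond. The triple bond C5-C6 becomes a double bond. No bond breaks in the drawn reaction.

In the product `CC(C)(C)C[C:5]1=[CH:6][C:2](C)(C)[S:3][O:4]1` the new ring runs from O4 through S3, C2, C6 and C5 back to O4. C2 now bears its two methyl groups, S3 and C6. C5 bears O4 and the methylene group, and S3 and O4 carry no formal charge.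

In this class two molecules meet at the saddle point; level, geometries and harmonic frequencies: B3LYP-D3(BJ)/def2-SVP; ideal gases, 298.15 K, 1 atm each; barriers count from the separated molecules. The Gibbs free energy of activation is the electronic barrier plus the changes in zero-point energy and thermal enthalpy, plus the entropy term, which is minus the temperature times the change in entropy. This reaction's barrier: 13.7 kcal/mol in electronic energy, 27.2 kcal/mol in free energy; the correction is +13.5 kcal/mol. By itself the entropy term is +13.2 kcal/mol: two molecules that moved freely are one unit at the saddle point, and that motion is now vibration. 615 reactions counted for the class: a median correction of +13.8 kcal/mol, four in five between +12.6 kcal/mol and +15.3 kcal/mol; here it lies inside that range. For a further reaction of the class: its electronic barrier plus 13.8 kcal/mol, margin 1.5 kcal/mol: enough in at least four of five counted reactions. For this reaction the sum is 27.5 kcal/mol, the computed barrier 27.2 kcal/mol: a gap of 0.3 kcal/mol, inside the margin. The def2-SVP basis is too small for the bonds of oxidised sulfur. B3LYP-D3(BJ)/def2-SVP puts this step's electronic barrier too low: on the same geometries ωB97M-V/def2-TZVP gives 23.2 kcal/mol.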